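`C1CC(/[N:4]=[CH:7]/[C:3]2=[C:2]([CH3:8])CCC2)C1>>C1CC([NH:4]/[CH:7]=[C:3]2/CCC[C:2]2=[CH2:8])C1`

`Fc1cccc(/[N:4]=[CH:7]/[C:3]2=[C:2]([CH3:8])CCC2)c1>>Fc1cccc([NH:4]/[CH:7]=[C:3]2/CCC[C:2]2=[CH2:8])c1`

The two reactions drawn here belong to one class: read from left to right, each is a [1,5] sigmatropic shift of hydrogen from a methyl group, cis to the imine carbon and facing the lone pair of nitrogen, to the nitrogen of a 1-azadiene, giving a dienamine.

The single change between the two structures is the group on N4: a cyclobutyl ring in the cyclobutyl member, a 3-fluorophenyl ring in the 3-fluorophenyl member. The rest of the reactant is common to both. N4 is double-bonded to C7, which carries one hydrogen and is joined to C3; C3 is double-bonded to C2 within a ring of five carbon atoms; and C2 bears the methyl carbon C8, one of whose hydrogens is H8. In both reactions H8-C8 breaks and H8-N4 forms. Along the chain of atoms between them, C8-C2 rises to a double bond, C3-C7 rises to a double bond, C2-C3 drops to a single bond and C7-N4 drops to a single bond. The varied group stands directly on N4, an atom that gains a bond, and it is joined there through one ring carbon. In the 3-fluorophenyl member the fluorine stands on the ring meta to that carbon. Each product is a dienamine in which N4 carries the former H8, the varied group and C7, while C3 and C2, adjacent in the five-membered ring, each carry a double bond outside it, to C7 and to C8.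

Two barriers that lie 1.0 kcal/mol or less apart count as too close to call; every barrier below is computed at B3LYP-D3(BJ)/def2-SVP in the gas phase; both kinds of energy are computed on one set of geometries, optimised at B3LYP-D3(BJ)/def2-SVP, with the harmonic frequencies from there; the two barriers have the same kind of zero: the reactant at its lowest located minimum; a free energy here means 298.15 K and an ideal gas at 1 atm for every molecule.

In electronic energy one finds a barrier of 29.4 kcal/mol for the cyclobutyl member and of 28.3 kcal/mol for the 3-fluorophenyl member; the gap is 1.1 kcal/mol, and the lower barrier is the 3-fluorophenyl member's.

The barriers in free energy are 27.4 kcal/mol for the cyclobutyl member and 26.6 kcal/mol for the 3-fluorophenyl member; with 0.8 kcal/mol between the two, the barriers are too close to call.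

The barriers move by -2.0 kcal/mol for the cyclobutyl member and by -1.7 kcal/mol for the 3-fluorophenyl member between electronic energy and free energy; the gap between the two, counted as the 3-fluorophenyl member's barrier less the cyclobutyl member's, changes from -1.1 kcal/mol to -0.8 kcal/mol, by 0.3 kcal/mol.

Taking the counted pairs of the class together, 163 pairs of 135 reactions, the median size of a barrier's move is 1.9 kcal/mol, that of a gap's move 0.3 kcal/mol; 0.7 kcal/mol or less is the move of eight gaps in ten; taken over the 91 pairs whose gap is called in electronic energy: the same order in free energy in 83, the other order in none, too close to call in 8; the class's count takes in this pair too.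

For a further pair of this class, carry the gap over from electronic energy to free energy unchanged and allow 0.7 kcal/mol, which covers eight cases of ten; a single barrier is another matter: its median move, 1.9 kcal/mol, is at least twice the gap's, 0.3 kcal/mol; how true the harmonic treatment is lies outside these numbers.

With 0.3 kcal/mol, the move of this pair's gap lies within the allowance of 0.7 kcal/mol; the pair's order, called in electronic energy, comes too close to call in free energy.

How often such an estimate holds was counted on some computed cases of the class; for further cases it may hold less often.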